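Take the drawing as it stands and look at which groups sit at the reacting atoms: `C[c:4]1[n:3][n:1](-c2cccc(F)c2)[c:2](=O)[o:5]1>>C[C:4]#[N+:3][N-:1]c1cccc(F)c1.O=[C:2]=[O:5]`. The step drawn here, read from left to right, is a loss of carbon dioxide from a 1,3,4-oxadiazol-2(3H)-one to a nitrile imine.

What do you see on the ring of the reactant? C4 carries a methyl group. N1 carries a phenyl ring with fluorine at a meta position. C2 carries a carbonyl oxygen outside the ring. Count the ring atoms and you get five: C4, N3, N1, C2 and O5, with O5 joined to both C2 and C4. Which bonds break? Two of them: C4-O5 and N1-C2. What does that do to the ring? It opens in two places and gives two molecules. One is carbon dioxide, made of C2, O5 and the carbonyl oxygen, with C2-O5 drawn as a double bond. The other is the nitrile imine, a chain of C4, N3 and N1. There you find C4-N3 drawn as a triple bond, a formal positive charge on N3 and a formal negative charge on N1.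

The barriers told here are electronic energies, all at B3LYP-D3(BJ)/def2-SVP; nothing was optimised in a solvent model: the gas-phase geometries are kept, and the energy in such a model is computed on them as they are; every barrier is taken from the reactant at its lowest located minimum. From the gas phase to a conductor-like polarizable continuum model of acetonitrile this step's barrier goes from 53.9 kcal/mol to 49.8 kcal/mol; that makes a shift of -4.1 kcal/mol. Taking the 111 counted steps of the class together, the same change of medium shifts the barrier by -4.0 kcal/mol in the median, and by -5.4 kcal/mol to -2.7 kcal/mol in eight of ten; this step, itself counted, lies within that span. Turning to a further step of this class, take 4.0 kcal/mol off its barrier in the gas phase to estimate the one in the conductor-like model of acetonitrile, the margin being 1.4 kcal/mol (so far does the span reach from its median); the margin takes up the spread of the shift: how near a continuum model comes to a real solvent is another matter. Taking this step as the case, 53.9 kcal/mol less 4.0 kcal/mol is 49.9 kcal/mol; the barrier computed in the conductor-like model of acetonitrile is 49.8 kcal/mol, so that 0.1 kcal/mol lies between the two, inside the margin; the barrier in the gas phase, left as it is, lies 4.1 kcal/mol from the value computed in the conductor-like model of acetonitrile.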